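When `C#[N+][S-]` meets `CC=O`, which atoms join up, and how high is the barrier for each way of adding?

Both ways begin from the same two molecules, so let us keep their labels in view: `[CH:3]#[N+:5][S-:9]` and `C[CH:1]=[O:6]`. The three-atom unit has its ends at C3 and S9, with N5 between them, carrying the formal plus charge, and S9 carrying the formal minus charge. The partner offers two atoms to those ends, C1 and O6. Two ends can meet two atoms in exactly two ways, and those are the two paths.

One pairing is `[CH:3]#[N+:5][S-:9].C[CH:1]=[O:6]>>C[C@@H:1]1[S:9][N:5]=[CH:3][O:6]1`: C3-O6 forms, S9-C1 forms, and the ring that closes is `C[C@H:1]1[O:6][CH:3]=[N:5][S:9]1`. This is the carbon to dipole sulfur path, named for C1 finding S9. The other pairing is `[CH:3]#[N+:5][S-:9].C[CH:1]=[O:6]>>C[C@H:1]1[CH:3]=[N:5][S:9][O:6]1`: C3-C1 forms, S9-O6 forms, and the ring that closes is `C[C@H]1C=NSO1`. The carbon to dipole carbon path: this way round is one of two ways in which these two partners could add; calculation alone does not settle which way such partners take in an experiment.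

Each product ring has five atoms, and the two rings hold the same kinds of atom in a different sequence. In `C[C@H:1]1[O:6][CH:3]=[N:5][S:9]1`, C1 carries both oxygen and sulfur; in `C[C@H:1]1[CH:3]=[N:5][S:9][O:6]1`, O6 and S9 are bonded to each other. On both paths the double bond between C1 and O6 drops to a single bond, and C3-N5, drawn triple in the starting molecule, is drawn double in the product.

A word on terms: bond orders are Wiberg bond orders in the IAO basis, at B3LYP-D3(BJ)/def2-SVP. That leaves three questions. How long are the new bonds at each transition state, and how far have they come? How high is each barrier? What else sets the two transition states apart?

Take the carbon to dipole sulfur path. Its saddle point shows lengths of 1.95 Å for C3-O6 and 2.64 Å for S9-C1 at the transition state of the carbon to dipole sulfur path. The two forming bonds have made 31% of their change in bond order on average.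

Turn to the carbon to dipole carbon path. Its optimised transition state has lengths of 1.97 Å for C3-C1 and 2.50 Å for S9-O6 at the transition state of the carbon to dipole carbon path. The two forming bonds have made 38% of their change in bond order on average.

With both saddle points in hand, we can ask how high each one stands. Barriers are counted from the separated molecules; unless something else is named they are given in electronic energy, in the gas phase, at ωB97M-V/def2-TZVP//B3LYP-D3(BJ)/def2-SVP. From the carbon to dipole carbon path to the carbon to dipole sulfur path the barrier in electronic energy above the separated molecules at ωB97M-V/def2-TZVP//B3LYP-D3(BJ)/def2-SVP in the gas phase goes down by 12.2 kcal/mol, from 18.4 kcal/mol to 6.2 kcal/mol. The carbon to dipole sulfur path is favoured over the carbon to dipole carbon path, of the paths computed.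

What sets the two transition states apart? Begin with their place along the path: the transition state is early in both paths. Next, how closely do the two new bonds of each path keep pace with each other? In the calculation, the synchronicity at the transition state of the carbon to dipole sulfur path, 0.93, is larger than that at the transition state of the carbon to dipole carbon path, 0.81.

Then the products, whose different bonding we read off the drawings at the outset. The reaction energy in electronic energy between the separate, relaxed molecules of the two sides at ωB97M-V/def2-TZVP//B3LYP-D3(BJ)/def2-SVP in the gas phase on the carbon to dipole carbon path, -27.6 kcal/mol, is higher than that on the carbon to dipole sulfur path, -42.4 kcal/mol.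

Finally, the level used for the geometries gives a second pair of barriers: the barrier in electronic energy above the separated molecules at B3LYP-D3(BJ)/def2-SVP in the gas phase on the carbon to dipole sulfur path, 3.8 kcal/mol, is lower than that on the carbon to dipole carbon path, 13.8 kcal/mol.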